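How far along its path does the saddle point of this step lie, and does that go with the other steps of its class?

The bonds to be made and changed can be read straight off the reaction as drawn, `O=[C:6]=[CH:7]F.C1CO[CH:5]=[CH:1]C1>>O=[C:6]1[C@H:7](F)[C@H:1]2CCCO[C@@H:5]12`. Two bonds form: C7-C1 and C6-C5. No bond breaks outright. C7-C6 drops to a single bond, and C5-C1 drops to a single bond. The step drawn here, read from left to right, is a [2+2] cycloaddition of a ketene with an alkene to a cyclobutanone.

Let us take the partners one at a time. The ketene is `O=[C:6]=[CH:7]F`. Its C6 carries an oxygen by a double bond and is doubly bonded to C7 as well, so C6 has two double bonds and bears no hydrogen. C7 bears one fluorine and one hydrogen, and these are the only substituents on the ketene.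

The alkene is `C1CO[CH:5]=[CH:1]C1`, a six-membered ring of five carbons and one oxygen, with its one double bond between C5 and C1. C5 bears one hydrogen and is bonded directly to the ring oxygen. C1 bears one hydrogen and is bonded to a methylene group of the ring. Three methylene groups run in a chain from C1 round to the ring oxygen, so the two alkene carbons carry different neighbours: an oxygen on C5, a carbon on C1.

Now look at how the partners are joined. The fluorine-bearing C7 is bonded to C1, and the carbonyl carbon C6 is bonded to C5, the carbon that bears the ring oxygen. The product is `O=[C:6]1[C@H:7](F)[C@H:1]2CCCO[C@@H:5]12`. Its four-membered ring runs through C6, C7, C1 and C5, so a ring closes. C6 is now a ketone carbon, with its oxygen still double-bonded to it. C7 still bears its fluorine and its hydrogen, and C1 and C5 each still bear their hydrogen. The four-membered ring and the six-membered ring share the edge C5-C1, which makes the product bicyclic. Around the four-membered ring, C6 has C7 on one side and C5 on the other, so the carbonyl carbon stands between the carbon with the fluorine and the carbon with the ring oxygen. C7, C1 and C5 are each drawn with a defined configuration.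

How far a bond has come means the share that it has made of its change in Wiberg bond order between the path's two ends; energies are electronic, at B3LYP-D3(BJ)/def2-SVP, in the gas phase, counted from the complex of the two partners. The barrier comes to 20.7 kcal/mol, the reaction energy to -23.4 kcal/mol. At the saddle point C7-C1 measures 2.45 Å (bond order 0.34) and C6-C5 measures 1.66 Å (bond order 0.70). At the saddle point the two forming bonds have come 55% of their way on the mean; its class, 53 steps computed alike, has a median of 41%, with eight of ten from 26% to 49%: this step lies over the upper end of that span. Up to a reaction energy of -28.4 kcal/mol, their median, these steps make up the more downhill half, with saddle points at a median of 30%; the other half at 47%: in this class the bonds have come less far at the saddle points of the more downhill steps; this step is of the less downhill half. Three classes computed alike, in the order of their median reaction energies, each with that median and with the median of how far the bonds have come at its saddle points: an addition of a singlet carbene to an alkyne (a cyclopropene forms), 45 steps: -66.8 kcal/mol, 26%; this step's class, 53 steps: -28.4 kcal/mol, 41%; a [2+2] cycloreversion of a beta-lactam to an alkene and an isocyanate, 34 steps: +13.8 kcal/mol, 66%. Of every 100 steps of this step's class 0 have the bond in C7-C1's place further along at the saddle point, 100 the one in C6-C5's place, and in 0 the two are level or no call can be made; in this step C6-C5 is the further along. Eight of ten or more of the steps of this step's class keep within 15 points of its median; allow for as much on a next step of the class; less far the more downhill that next step is.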